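`Cc1cc(-c2ccncc2)c[n:4][c:8]1[N:2]=[N+:9]=[N-:5]`

Notes to self. The azide stands on C8 through N2, and C8 is bonded to the ring nitrogen N4. The ring carbon on the other side of C8 carries the methyl group, and the ring carbon opposite C8 carries a pyridine ring. N5 is the azide's terminal nitrogen, and N9 is its central one.

The reaction as drawn: `Cc1cc(-c2ccncc2)c[n:4][c:8]1[N:2]=[N+:9]=[N-:5]>>Cc1cc(-c2ccncc2)c[n:4]2[c:8]1[n:2][n:9][n:5]2`

The step drawn here, read from left to right, is an azide-tetrazole ring closure.

N4-N5 is the one new bond. The product therefore carries a five-membered ring fused onto the six-membered one.

The forecaster pictured N4 attacking N5 as a nucleophile while the azide swings over and N9 gives up its linear arrangement. It expected the methyl group to push the azide toward N4 and trim the barrier slightly. It reasoned that the pyridine ring would drain density from N4 and make it a weaker nucleophile. The two effects were expected to cancel in part, which would leave the barrier close to that of the same azide without these groups. For the reaction energy, the forecaster expected stabilisation across both rings to favour the closed form. It thought the pyridine ring would trim that gain.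

Now the numbers. What follows is electronic energy at ωB97M-V/def2-TZVP on geometries from B3LYP-D3(BJ)/def2-SVP in the gas phase, with each barrier counted from the reactant at its lowest located minimum, wherever nothing else is named.

The calculation places the saddle point at a barrier of 19.7 kcal/mol above the reactant at its lowest located minimum, in electronic energy at ωB97M-V/def2-TZVP//B3LYP-D3(BJ)/def2-SVP in the gas phase. The blind forecast of 22.0 kcal/mol for the barrier in electronic energy above the reactant at its lowest located minimum at ωB97M-V/def2-TZVP//B3LYP-D3(BJ)/def2-SVP in the gas phase turned out 2.3 kcal/mol too high.

Next comes the kind of energy. With zero-point energy, the climb stands at a barrier of 19.2 kcal/mol above the reactant at its lowest located minimum, in electronic energy with zero-point energy at ωB97M-V/def2-TZVP//B3LYP-D3(BJ)/def2-SVP in the gas phase.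

The enthalpy of activation is the heat taken up at constant pressure in going from the reactant to the saddle point.

Here that means a barrier of 18.6 kcal/mol above the reactant at its lowest located minimum, in enthalpy at ωB97M-V/def2-TZVP//B3LYP-D3(BJ)/def2-SVP in the gas phase. Free energy comes to a barrier of 20.0 kcal/mol above the reactant at its lowest located minimum, in free energy (harmonic, 1 atm) at ωB97M-V/def2-TZVP//B3LYP-D3(BJ)/def2-SVP in the gas phase. The low-mode treatment brings a barrier of 19.8 kcal/mol above the reactant at its lowest located minimum, in free energy (low modes after Grimme, 1 atm) at ωB97M-V/def2-TZVP//B3LYP-D3(BJ)/def2-SVP in the gas phase. The other standard state then brings a barrier of 19.8 kcal/mol above the reactant at its lowest located minimum, in free energy (low modes after Grimme, 1 M) at ωB97M-V/def2-TZVP//B3LYP-D3(BJ)/def2-SVP in the gas phase.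

Then the level of theory, on the same geometries. The barrier in electronic energy above the reactant at its lowest located minimum in the gas phase, always with the saddle point and the minima on both sides as optimised at B3LYP-D3(BJ)/def2-SVP, comes to 20.1 kcal/mol at B3LYP-D3(BJ)/def2-SVP, 20.9 kcal/mol at M06-2X/6-31G(d), 20.6 kcal/mol at ωB97X-D/6-311+G(d,p), 21.5 kcal/mol at ωB97X-D/def2-SVP and 19.7 kcal/mol at ωB97M-V/def2-TZVP.

Solvent comes last, in two continuum treatments. First, going from the gas phase to the SMD (solvation model based on density) continuum model of acetonitrile at B3LYP-D3(BJ)/def2-SVP, in electronic energy, lowers the barrier, counted from the reactant at its lowest located minimum, by 1.9 kcal/mol. Second, going from the gas phase to the SMD (solvation model based on density) continuum model of toluene at B3LYP-D3(BJ)/def2-SVP, in electronic energy, lowers the barrier, counted from the reactant at its lowest located minimum, by 1.2 kcal/mol.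

Where the step leads. The path ends with a reaction energy of -5.0 kcal/mol between the minima at the two ends of the path, in electronic energy at ωB97M-V/def2-TZVP//B3LYP-D3(BJ)/def2-SVP in the gas phase. The blind forecast of -4.0 kcal/mol for the reaction energy in electronic energy between the reactant and the product, each at its lowest located minimum at ωB97M-V/def2-TZVP//B3LYP-D3(BJ)/def2-SVP in the gas phase turned out 1.0 kcal/mol too high, which counts as a hit.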